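The bonds in question can be read from the labels in `CC(=O)OC[C:8](COC(C)=O)=[CH:4][CH2:5][N:7]=[N+:1]=[N-:6]>>CC(=O)OC[C:8](COC(C)=O)([CH:4]=[CH2:5])[N:6]=[N+:1]=[N-:7]`. N6-C8 forms. N7-C5 breaks. As drawn, from left to right, this step is a [3,3]-sigmatropic shift of an allylic azide (Winstein rearrangement).

The reactant is an open-chain azide. Its allyl unit consists of C5, a methylene carbon that holds N7; C4, which carries one hydrogen; and C8, joined to C4 by the drawn double bond. C8 carries no hydrogen: besides C4 it holds two identical acetoxymethyl groups, each a methylene carbon tied to the oxygen of an acetate ester. The azide unit is the chain N7, N1, N6, drawn with a double bond on each side of N1, a positive formal charge on N1 and a negative formal charge on N6. N6 is the terminal nitrogen of this chain, bonded to N1 alone.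

The product is an isomer of the reactant and is also an azide. Here N6 is the nitrogen bonded to carbon, and C8 holds four groups: N6, C4 and the two acetoxymethyl groups. C5-C4 rises to a double bond and C4-C8 drops to a single bond, which makes C4 and C5 a vinyl group on C8, with C5 as its terminal methylene. N7 is the terminal nitrogen on this side, bonded to N1 alone and carrying the negative formal charge, with the positive formal charge on N1. The two groups on C8 that are identical leave C8 with three different kinds of substituent, so C8 is no stereocentre in the product.

The comparison is of electronic energies in the gas phase; by reaction energy is meant the difference between the reactant and the product, each at its lowest located minimum; both levels are run on one set of geometries, from B3LYP-D3(BJ)/def2-SVP. For this step the calculation gives a reaction energy of -0.9 kcal/mol at B3LYP-D3(BJ)/def2-SVP and of -1.7 kcal/mol at ωB97M-V/def2-TZVP; that is a shift of -0.8 kcal/mol. In this class, with 108 steps counted, the median shift is -1.6 kcal/mol, with eight of ten between -2.5 kcal/mol and -0.5 kcal/mol; among those counted, this step lies inside that span. For a further step of this class, the reaction energy at ωB97M-V/def2-TZVP is estimated as the one at B3LYP-D3(BJ)/def2-SVP less 1.6 kcal/mol, allowing 1.1 kcal/mol, as far as that span reaches from the median; such a margin covers the move from one level to the other and says nothing of the error left at the second. This step by the rule: -0.9 kcal/mol less 1.6 kcal/mol comes to -2.5 kcal/mol, against -1.7 kcal/mol at ωB97M-V/def2-TZVP; the difference, 0.8 kcal/mol, is inside the margin.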